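`CCC[C:1]#[N+:6][S-:7].O=C[CH:4]=[CH2:9]>>CCC[C:1]1=[N:6][S:7][CH2:9][C@H:4]1C=O`

`CCC[C:1]#[N+:6][S-:7].c1csc([CH:4]=[CH2:9])n1>>CCC[C:1]1=[N:6][S:7][CH2:9][C@@H:4]1c1nccs1`

One class holds both reactions shown: taken from left to right as drawn, either one is a 1,3-dipolar cycloaddition of a nitrile sulfide to an alkene.

Both reactions start from one and the same nitrile sulfide: a propyl chain on C1, then the linear run C1, N6, S7, with a positive formal charge on N6 and a negative one on S7. On the left-hand side of the formyl member and of the thiazol-2-yl member, this molecule stands beside an alkene made up of a terminal methylene, C9, and a substituted carbon, C4. The right-hand side of each reaction is a single molecule built on a five-membered ring, and it carries no formal charges. Going round that ring from C1, you meet N6, S7, C9 and C4. Two bonds are new on the right: C1-C4 forms and S7-C9 forms. C4-C9 drops to a single bond, and C1-N6 is drawn triple on the left and double on the right. The one group that changes is the one on C4: a formyl group in the formyl member, and in the thiazol-2-yl member a thiazole ring joined through its carbon between nitrogen and sulfur. On the left-hand side it sits on C4, an alkene carbon. On the right-hand side it sits on C4 again, outside the new ring, so it is directly on an atom whose bonds change and next to C1 and C9.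

Two reaction energies within 1.0 kcal/mol of each other are too close to call; otherwise the more negative one is named as the lower; structures are not part of the comparison: reactants and products are those optimised at B3LYP-D3(BJ)/def2-SVP for both levels; neither the kind of energy nor the medium changes: each number is an electronic reaction energy in the gas phase; for both members the reaction energy is taken between the separate, relaxed molecules of the two sides, right-hand side less left-hand side.

At B3LYP-D3(BJ)/def2-SVP the reaction energy of the formyl member is -40.1 kcal/mol and that of the thiazol-2-yl member -42.1 kcal/mol; the thiazol-2-yl member's reaction energy is the lower of the two, by 2.0 kcal/mol.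

For the reaction energy at ωB97M-V/def2-TZVP the calculation returns -46.7 kcal/mol for the formyl member and -49.2 kcal/mol for the thiazol-2-yl member; the thiazol-2-yl member's reaction energy is the lower of the two, by 2.5 kcal/mol.

The difference, the thiazol-2-yl member's reaction energy less the formyl member's, is what a formal exchange would cost or give: the thiazol-2-yl member's reaction forwards together with the formyl member's backwards.

The formyl member's reaction energy shifts by -6.6 kcal/mol between B3LYP-D3(BJ)/def2-SVP and ωB97M-V/def2-TZVP; the thiazol-2-yl member's shifts by -7.1 kcal/mol; that takes the difference from -2.0 kcal/mol to -2.5 kcal/mol: a change of 0.5 kcal/mol.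

For 1,131 pairs from 621 reactions of the class, signs aside, the median is 7.4 kcal/mol for a reaction energy's shift and 0.5 kcal/mol for a difference's change, and 1.1 kcal/mol bounds the change in eight pairs out of ten; a lower member can be named at B3LYP-D3(BJ)/def2-SVP in 879 pairs: at ωB97M-V/def2-TZVP the same member is lower in 798, the other in none, and the call is too close in 81; this pair is part of that count.

Given a further pair from this class, the difference at B3LYP-D3(BJ)/def2-SVP serves as the estimate at ωB97M-V/def2-TZVP, to within 1.1 kcal/mol eight times out of ten; of the 879 ranked pairs the ranking survives in 798; single reaction energies are shifted at least twice as much, 7.4 kcal/mol against 0.5 kcal/mol in the median; the 1.1 kcal/mol reflects how the differences scatter, not how accurate either level is.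

The rule, applied to this pair, misses by 0.5 kcal/mol, within the 1.1 kcal/mol allowed; the thiazol-2-yl member stays the lower member, at B3LYP-D3(BJ)/def2-SVP and at ωB97M-V/def2-TZVP.

How often such an estimate holds was counted on some computed cases of the class; for further cases it may hold less often.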